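What barrier and what reaction energy does the step `COC(=O)[C:2]#[N+:7][N-:3]C.CCC[C:5]#[C:9]C>>CCC[c:5]1[c:2](C(=O)OC)[n:7][n:3](C)[c:9]1C` have at each level of theory, when every structure comes from an optimisation at B3LYP-D3(BJ)/def2-SVP?

Start with the groups on the reacting atoms. C2 carries the ester group and is bonded to N7, which bears the positive formal charge. N3, bonded to N7 on its other side, bears the negative formal charge and a methyl group. In the alkyne, C5 carries a propyl group and C9 carries a methyl group. Two bonds form, C2-C5 and N3-C9, and the product as drawn holds a ring of five atoms: C2, N7, N3, C9 and C5. As drawn, from left to right, this step is a 1,3-dipolar cycloaddition of a nitrile imine to an alkyne.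

At the saddle point the reacting atoms form a ring of five atoms. This saddle point and the minima on both sides were optimised at one level, and every other level here is a single point on those geometries. Two questions are open. How high is the saddle point above the separated molecules? What does each level give for the same structures?

The setting, unless another is named: electronic energy, B3LYP-D3(BJ)/def2-SVP, the gas phase; a barrier is measured from the separated molecules. For the geometry's own level, the calculation gives a 5.8 kcal/mol barrier at B3LYP-D3(BJ)/def2-SVP in the gas phase, in electronic energy, above the separated molecules. The step as a whole comes out with a reaction energy of -112.6 kcal/mol at B3LYP-D3(BJ)/def2-SVP in the gas phase, in electronic energy, between the separate, relaxed molecules of the two sides.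

The first single point uses M06-2X/6-31G(d). It yields an 8.4 kcal/mol barrier at M06-2X/6-31G(d)//B3LYP-D3(BJ)/def2-SVP in the gas phase, in electronic energy, above the separated molecules. For the two sides it yields a reaction energy of -119.2 kcal/mol at M06-2X/6-31G(d)//B3LYP-D3(BJ)/def2-SVP in the gas phase, in electronic energy, between the separate, relaxed molecules of the two sides. Against the geometry's own level, going from B3LYP-D3(BJ)/def2-SVP to M06-2X/6-31G(d)//B3LYP-D3(BJ)/def2-SVP, in electronic energy in the gas phase, raises the barrier, counted from the separated molecules, by 2.6 kcal/mol.

The basis set changes next, in M06-2X/6-311+G(d,p). This single point has a 10.1 kcal/mol barrier at M06-2X/6-311+G(d,p)//B3LYP-D3(BJ)/def2-SVP in the gas phase, in electronic energy, above the separated molecules. The two sides now stand at a reaction energy of -113.0 kcal/mol at M06-2X/6-311+G(d,p)//B3LYP-D3(BJ)/def2-SVP in the gas phase, in electronic energy, between the separate, relaxed molecules of the two sides. Going from B3LYP-D3(BJ)/def2-SVP to M06-2X/6-311+G(d,p)//B3LYP-D3(BJ)/def2-SVP, in electronic energy in the gas phase, raises the barrier, counted from the separated molecules, by 4.3 kcal/mol.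

Another functional closes the series, in ωB97X-D/6-311+G(d,p). The last single point has a 10.3 kcal/mol barrier at ωB97X-D/6-311+G(d,p)//B3LYP-D3(BJ)/def2-SVP in the gas phase, in electronic energy, above the separated molecules. For the two sides it has a reaction energy of -114.9 kcal/mol at ωB97X-D/6-311+G(d,p)//B3LYP-D3(BJ)/def2-SVP in the gas phase, in electronic energy, between the separate, relaxed molecules of the two sides. Going from B3LYP-D3(BJ)/def2-SVP to ωB97X-D/6-311+G(d,p)//B3LYP-D3(BJ)/def2-SVP, in electronic energy in the gas phase, raises the barrier, counted from the separated molecules, by 4.5 kcal/mol.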